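`CC(=O)[C:9]#[N+:1][O-:3].CC[C:5]#[CH:2]`

I start with the ring. Five atoms take part: C9, N1, O3, C5 and C2. Three of them come from `CC(=O)[C:9]#[N+:1][O-:3]`, where C9 carries the acetyl group, N1 has the formal positive charge and O3 the formal negative one. The other two come from `CC[C:5]#[CH:2]`, where C5 bears the ethyl group and C2 bears only a hydrogen. The product is `CC[c:5]1[o:3][n:1][c:9](C(C)=O)[cH:2]1`.

Now I list the bonds. C9-C2 forms. O3-C5 forms. With these two the chain of three atoms and the alkyne carbons are joined at both ends, so a ring closes. C9-N1 is drawn triple in the reactant and sits inside the ring of the product. C2-C5 is drawn triple in the alkyne and likewise ends up inside that ring. N1-O3 stays in place as a link of the ring.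

My questions are these. Where do the atoms stand near the start of the stretch in which the bonds change? Where on that stretch does the transition state lie? How high is the barrier? Do the two new bonds change together or one after the other? How does the ring look near the product end?

I fix my terms and then walk the path. On the measure of bonding, the bond orders are of Wiberg's kind, in the IAO basis. On energies, unless something else is named, an energy here is an electronic energy at B3LYP-D3(BJ)/def2-SVP in the gas phase, and a barrier is counted from the complex of the two partners.

I begin at the reactant end and look at the two gaps that have to close, one at the acetyl-bearing carbon and one at the oxygen. In the calculation, 2% into the stretch of the path in which the bonds change, the electronic energy at B3LYP-D3(BJ)/def2-SVP in the gas phase stands at 9.3 kcal/mol above the complex of the two partners; C9-C2 is 2.39 Å long (bond order 0.09), O3-C5 is 2.84 Å long (0.05).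

Next I want the top of the profile. I ask where it sits on the stretch. By the computed path, the transition state lies at 16% of the stretch of the path in which the bonds change. As for how that position counts, judged by how far the bond changes have come, the transition state is early.

Now the height. The climb comes out as an 11.6 kcal/mol barrier in electronic energy above the complex of the two partners at B3LYP-D3(BJ)/def2-SVP in the gas phase. On the same geometries, the second method returns a 14.0 kcal/mol barrier in electronic energy above the complex of the two partners at ωB97M-V/def2-TZVP//B3LYP-D3(BJ)/def2-SVP in the gas phase.

I move on past the top. The thing to watch is each new bond's own progress along the stretch. For the carbon-carbon bond, C9-C2 reaches half of its change at 33% of the stretch of the path in which the bonds change. For the bond from oxygen, O3-C5 reaches half of its change at 63% of that stretch.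

Is there any stop on the way, an intermediate between the two closures? According to the calculation, the path runs in one stage.

I go on toward the product end and look again at the same two contacts, now as sides of the ring. There, 76% into the stretch of the path in which the bonds change, the electronic energy at B3LYP-D3(BJ)/def2-SVP in the gas phase stands at 37.5 kcal/mol below the complex of the two partners; C9-C2 is 1.48 Å long (bond order 1.07), O3-C5 is 1.89 Å long (0.73).

One question is still open, that of the sequence. The computed answer is that along the path C9-C2 changes before O3-C5.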